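Question: follow the reaction `C[N-:5][N+:7]#[C:2]C(F)(F)F.c1cc(C[C:6]#[CH:3])co1>>C[n:5]1[n:7][c:2](C(F)(F)F)[cH:3][c:6]1Cc1ccoc1` along its path, from the two partners to the new ring, and say how its bonds change.

Answer: the ring of atoms in which the bonds change has five members, N5, N7, C2, C3 and C6. Three of them belong to the partner `C[N-:5][N+:7]#[C:2]C(F)(F)F`, a chain in which N5 carries the methyl group and a formal negative charge, N7 stands in the middle with a formal positive charge, and C2 carries the trifluoromethyl group. The other two belong to the partner `c1cc(C[C:6]#[CH:3])co1`, whose triple bond joins C3, the terminal carbon with its hydrogen, to C6. C6 is tied through a methylene group to a five-membered ring that holds one oxygen atom, and the atoms of that ring stand outside the ring of five. The step drawn here, read from left to right, is a 1,3-dipolar cycloaddition of a nitrile imine to an alkyne.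

Two bonds form in the drawing: C2-C3 joins the carbon bearing the trifluoromethyl group to the terminal carbon, and N5-C6 joins the methylated nitrogen to the carbon bearing the methylene group. These two closures give `C[n:5]1[n:7][c:2](C(F)(F)F)[cH:3][c:6]1Cc1ccoc1`, a ring in which N5 and N7 are neighbours. C2-N7 and C3-C6 are drawn as triple bonds in the partners and as ring bonds in the product.

Two conventions come in at this point. Here the level is B3LYP-D3(BJ)/def2-SVP in the gas phase, energies are told in electronic energy and a barrier is measured from the complex of the two partners, save where something else is named. The bond orders are of Wiberg's kind, in the IAO basis.

The atoms to watch are the two pairs that must meet, C2 with C3 and N5 with C6. 2% of the way along the stretch of the path in which the bonds change, the electronic energy at B3LYP-D3(BJ)/def2-SVP in the gas phase lies 6.6 kcal/mol above the complex of the two partners; C2-C3 measures 2.50 Å (bond order 0.09), N5-C6 measures 2.73 Å (0.06).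

Where does the transition state lie? 17% of the stretch of the path in which the bonds change lies before the transition state. For C2-C3 and N5-C6, early or late is judged here by the bond orders: on average the two forming bonds have come 14% of their way at the transition state (early under 40%, late over 60%), which makes it early; the place on the way, in per cent of the stretch, is a second measure.

How high does the path stand at that point? The climb comes out as a barrier that comes to 8.5 kcal/mol above the complex of the two partners, in electronic energy at B3LYP-D3(BJ)/def2-SVP in the gas phase. Beside it stands a barrier that comes to 11.6 kcal/mol above the complex of the two partners, in electronic energy at ωB97M-V/def2-TZVP//B3LYP-D3(BJ)/def2-SVP in the gas phase.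

Do C2-C3 and N5-C6 change together or one after the other? Along the path N5-C6 lags behind C2-C3. Bond by bond, C2-C3 reaches half of its change at 39% of the stretch of the path in which the bonds change, while N5-C6 reaches half of its change at 59% of that stretch. Along the path the bonds change in one stage.

The same two pairs, C2 with C3 and N5 with C6, are the ones to read again. 97% of the way along the stretch of the path in which the bonds change, the electronic energy at B3LYP-D3(BJ)/def2-SVP in the gas phase lies 89.5 kcal/mol below the complex of the two partners; C2-C3 measures 1.44 Å (bond order 1.25), N5-C6 measures 1.50 Å (1.15). At 97% of that stretch the path is not yet at its end: the energy there lies 21.5 kcal/mol above the minimum at the product end of the path. The calculation gives a -111.0 kcal/mol reaction energy between the minima at the two ends of the path, in electronic energy at B3LYP-D3(BJ)/def2-SVP in the gas phase.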